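`CO[C:4]([CH:5]=[CH2:1])=[CH2:3].O=C1C=CC(=O)[CH:8]=[C:2]1Br`

What happens in this ring closure when the methoxy group on the diene is replaced by a fluoro group?

The single change is the group on C4: methoxy in `C=CC(=C)OC`, fluoro in `C=CC(=C)F`. Everything else stays as it was, and the partner in both members is `O=C1C=CC(=O)C(Br)=C1`. Here is the methoxy member with its labels: `CO[C:4]([CH:5]=[CH2:1])=[CH2:3].O=C1C=CC(=O)[CH:8]=[C:2]1Br>>CO[C:4]1=[CH:5][CH2:1][C@H:8]2C(=O)C=CC(=O)[C@@:2]2(Br)[CH2:3]1`.

Let us read the structures. Two bonds form, C1-C8 and C3-C2, and the reacting atoms form a ring of six atoms, with an endo transition state in both members. C5-C4 rises to a double bond, while C1-C5, C4-C3 and C8-C2 drop to single bonds. C4 gains no new bond of its own. Its neighbour C3 does, and C3 joins C2, the carbon that carries the bromine. At the other end of the diene, C5 stands between C4 and C1, and C1 joins C8. The varied group therefore sits next to one bond-forming atom, with one atom between it and the other.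

That leaves three questions. How high is the barrier with each group? What happens to the new bond at C3, and to the one at C1? Where does each step end?

Take the barrier now. What follows is electronic energy at ωB97M-V/def2-TZVP on geometries from B3LYP-D3(BJ)/def2-SVP in the gas phase wherever nothing else is named, with each barrier counted from the separated molecules. The calculation gives a barrier of 14.4 kcal/mol in electronic energy above the separated molecules at ωB97M-V/def2-TZVP//B3LYP-D3(BJ)/def2-SVP in the gas phase for the methoxy member. Beside it stands a barrier of 15.4 kcal/mol in electronic energy above the separated molecules at ωB97M-V/def2-TZVP//B3LYP-D3(BJ)/def2-SVP in the gas phase for the fluoro member. From one member to the other, the barrier in electronic energy above the separated molecules at ωB97M-V/def2-TZVP//B3LYP-D3(BJ)/def2-SVP in the gas phase of the fluoro member lies 1.1 kcal/mol above that of the methoxy member.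

Now for the transition states, with one definition to fix: by bond order is meant the Wiberg bond order in the IAO basis, by charge the IAO charge, at B3LYP-D3(BJ)/def2-SVP. Begin with C3-C2, the new bond at the neighbour of C4: C3-C2 at the transition state of the fluoro member, 2.36 Å, is longer than that bond at the transition state of the methoxy member, 2.25 Å. Then comes the bond at the other end of the diene: C1-C8 at the transition state of the methoxy member, 2.14 Å, is longer than that bond at the transition state of the fluoro member, 2.09 Å.

Next, set the two new bonds side by side within each member. For the methoxy group, C1-C8 at the transition state of the methoxy member, 2.14 Å, is shorter than C3-C2, 2.25 Å. For the fluoro group, C3-C2 at the transition state of the fluoro member, 2.36 Å, is longer than C1-C8, 2.09 Å. And where on the path do these structures stand? The transition state is early in both members.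

What about the four carbons that take new bonds? The two members are about the same in the charge on C1, the charge on C3, the charge on C8 and the charge on C2, all at the transition state.

Where does each step end? The reaction energy in electronic energy between the separate, relaxed molecules of the two sides at ωB97M-V/def2-TZVP//B3LYP-D3(BJ)/def2-SVP in the gas phase for the fluoro member, -45.9 kcal/mol, is higher than that for the methoxy member, -47.0 kcal/mol.

Finally, look at the barriers once more: the barrier in electronic energy above the separated molecules at B3LYP-D3(BJ)/def2-SVP in the gas phase for the fluoro member, 9.2 kcal/mol, is higher than that for the methoxy member, 7.3 kcal/mol.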